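`C[C@H:2]1[C:8](=[O:4])[CH2:3][CH:9]=[C:1]1C(F)(F)F>>C/[CH:2]=[C:1](\C(F)(F)F)[CH:9]=[CH2:3].[C-:8]#[O+:4]`

`C[C@H:2]1[C:8](=[O:4])[CH2:3][CH:9]=[C:1]1c1ccccc1F>>C/[CH:2]=[C:1](\c1ccccc1F)[CH:9]=[CH2:3].[C-:8]#[O+:4]`

As drawn, from left to right, either reaction is a cheletropic loss of carbon monoxide from a cyclic ketone to a diene.

Same in the trifluoromethyl member and the 2-fluorophenyl member: the reactant is a five-membered cyclic ketone with one ring double bond and a methyl group on its stereocentre. Going round the ring: C2 carries the methyl group and one hydrogen, C8 is the carbonyl carbon with O4 on it, C3 is a methylene, C9 carries one hydrogen, and C1, double-bonded to C9, is joined back to C2. The bond changes are also shared. C2-C8 breaks and C3-C8 breaks, which takes C8 out of the ring, and C8 leaves with O4 as carbon monoxide. C2-C1 rises to a double bond, C9-C3 rises to a double bond, C8-O4 rises to a triple bond, and C1-C9 drops to a single bond. The one group that is changed sits on C1: a trifluoromethyl group in the trifluoromethyl member, a 2-fluorophenyl group in the 2-fluorophenyl member. C1 belongs to neither breaking bond; it is bonded to C2, one end of C2-C8, and stands two bonds from C8. Next to carbon monoxide, each member gives an open-chain diene with C2, C1, C9 and C3 in a row: the methyl group stays on C2, the varied group stays on C1, and C3 is the methylene end.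

The geometries come from B3LYP-D3(BJ)/def2-SVP for both levels; a gap is called only where it is larger than 1.0 kcal/mol; either member's barrier starts from the reactant at its lowest located minimum; every barrier below is an electronic energy in the gas phase.

The trifluoromethyl member's barrier stands at 53.0 kcal/mol and the 2-fluorophenyl member's at 54.1 kcal/mol at B3LYP/def2-SVP; between the two lies a gap of 1.1 kcal/mol, the trifluoromethyl member being the lower.

At B3LYP-D3(BJ)/def2-SVP, the trifluoromethyl member has a barrier of 52.1 kcal/mol and the 2-fluorophenyl member one of 52.9 kcal/mol: 0.8 kcal/mol apart, and so too close to call.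

Set against B3LYP/def2-SVP, B3LYP-D3(BJ)/def2-SVP moves the trifluoromethyl member's barrier by -0.9 kcal/mol and the 2-fluorophenyl member's by -1.2 kcal/mol; with its sign, as the 2-fluorophenyl member's barrier less the trifluoromethyl member's, the gap reads +1.1 kcal/mol and then +0.8 kcal/mol: a move of 0.3 kcal/mol.

Across 320 counted pairs of 264 reactions in this class, a single barrier moves by a median of 1.0 kcal/mol, the gap of a pair by a median of 0.3 kcal/mol, signs left aside; eight of ten gaps stay within 0.6 kcal/mol; the order that is called at B3LYP/def2-SVP, in 129 pairs, stands at B3LYP-D3(BJ)/def2-SVP in 110, is turned round in none and is too close to call in 19; this pair is one of those counted.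

Turning to a further pair of the class, the gap at B3LYP/def2-SVP stands for the gap at B3LYP-D3(BJ)/def2-SVP, give or take 0.6 kcal/mol in eight cases of ten; the barriers themselves move at least twice as far: 1.0 kcal/mol in the median against 0.3 kcal/mol; these numbers leave aside how near either level comes to the truth.

For this pair the gap's move is 0.3 kcal/mol: within the 0.6 kcal/mol that covers eight cases of ten; the trifluoromethyl member has the lower barrier at B3LYP/def2-SVP; at B3LYP-D3(BJ)/def2-SVP the two are too close to call.

How often such an estimate holds was counted on some computed cases of the class; for further cases it may hold less often.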